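Start with what the drawing of `C/[N:6]=[C:8](N)\[C:4](C)=[N:1]\N` shows. N6 carries a methyl group and is doubly bonded to C8, which also bears an amino group. C8 is singly bonded to C4, which holds a methyl group and is doubly bonded to N1. N1 in turn carries an amino group. The chain N6, C8, C4, N1 is thus a run of four atoms with a nitrogen at each end.

The product `C[n:6]1[n:1](N)[c:4](C)[c:8]1N` keeps every substituent where it was. What is new is N1-N6, which forms between the two chain ends. In the same step C8-N6 drops to a single bond, C8-C4 rises to a double bond, and C4-N1 drops to a single bond. At the saddle point the reacting atoms form a ring of four atoms.

What has to be known now? How high is the barrier, and how does its value depend on the level that is asked? A number means nothing until its convention is fixed: barriers are counted from the minimum at the reactant end of the path; unless something else is named they are given in electronic energy, in the gas phase, at B3LYP-D3(BJ)/def2-SVP. The geometries of the saddle point and of the minima on both sides come from that level; every other level is a single point on them.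

Where does the product end lie? The calculation gives a reaction energy of 49.4 kcal/mol in electronic energy between the minima at the two ends of the path at B3LYP-D3(BJ)/def2-SVP in the gas phase.

Now the climb itself, level by level: on the geometries optimised at B3LYP-D3(BJ)/def2-SVP, the saddle point's and those of the minima on both sides, the barrier in electronic energy above the minimum at the reactant end of the path in the gas phase comes to 57.7 kcal/mol at B3LYP-D3(BJ)/def2-SVP, 58.0 kcal/mol at B3LYP/def2-SVP, 62.4 kcal/mol at M06-2X/def2-TZVP and 60.8 kcal/mol at ωB97M-V/def2-TZVP.

What does the dispersion term contribute? The calculation's answer is that at B3LYP-D3(BJ)/def2-SVP, in electronic energy, the D3(BJ) dispersion term moves the barrier, counted from the minimum at the reactant end of the path, by 0.3 kcal/mol, which counts as about the same.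

What happens on going to the next level? Here, set against B3LYP-D3(BJ)/def2-SVP, M06-2X/def2-TZVP//B3LYP-D3(BJ)/def2-SVP raises the barrier, counted from the minimum at the reactant end of the path, by 4.7 kcal/mol, both in electronic energy in the gas phase. For the product end this level gives a reaction energy of 47.6 kcal/mol in electronic energy between the minima at the two ends of the path at M06-2X/def2-TZVP//B3LYP-D3(BJ)/def2-SVP in the gas phase.

One level remains, and for the product end it gives a reaction energy of 46.6 kcal/mol in electronic energy between the minima at the two ends of the path at ωB97M-V/def2-TZVP//B3LYP-D3(BJ)/def2-SVP in the gas phase. As for the climb, set against B3LYP-D3(BJ)/def2-SVP, ωB97M-V/def2-TZVP//B3LYP-D3(BJ)/def2-SVP raises the barrier, counted from the minimum at the reactant end of the path, by 3.1 kcal/mol, both in electronic energy in the gas phase.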